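`COC(=O)[N:5]=[N+:2]=[N-:9].Fc1cccc([C:8]#[CH:3])c1`

The ester group, a methoxycarbonyl unit, sits on N5 of the azide. N5 is joined to N2, which is joined to the end nitrogen N9, and N9 carries no other group. In the alkyne, C8 bears the fluorinated phenyl ring and C3 bears a hydrogen. The step as drawn is `COC(=O)[N:5]=[N+:2]=[N-:9].Fc1cccc([C:8]#[CH:3])c1>>COC(=O)[n:5]1[n:2][n:9][cH:3][c:8]1-c1cccc(F)c1`. As drawn, from left to right, this step is a 1,3-dipolar cycloaddition of an azide to an alkyne.

Which atoms meet? The product has N5-C8 and N9-C3 as new bonds, so the nitrogen with the ester group ends up beside the carbon with the phenyl ring. N5, N2, N9, C3 and C8 make up a five-membered ring.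

How high is the barrier on the way there? The saddle point and the minima on both sides were optimised at B3LYP-D3(BJ)/def2-SVP, and every other level named below is a single point on those geometries. Energies are given in electronic energy at B3LYP-D3(BJ)/def2-SVP in the gas phase and a barrier is counted from the separated molecules, unless something else is named. The step has a 13.7 kcal/mol barrier above the separated molecules, in electronic energy at B3LYP-D3(BJ)/def2-SVP in the gas phase. For the overall change, the calculation has a reaction energy of -63.9 kcal/mol between the separate, relaxed molecules of the two sides, in electronic energy at B3LYP-D3(BJ)/def2-SVP in the gas phase.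

What does the dispersion term contribute? With that term taken away and the basis set kept, the step has a 20.9 kcal/mol barrier above the separated molecules, in electronic energy at B3LYP/def2-SVP//B3LYP-D3(BJ)/def2-SVP in the gas phase. The two sides then show a reaction energy of -56.9 kcal/mol between the separate, relaxed molecules of the two sides, in electronic energy at B3LYP/def2-SVP//B3LYP-D3(BJ)/def2-SVP in the gas phase. At B3LYP-D3(BJ)/def2-SVP, in electronic energy, the D3(BJ) dispersion term lowers the barrier, counted from the separated molecules, by 7.2 kcal/mol.

What comes out when the functional stays and the basis set changes, as in B3LYP-D3(BJ)/def2-TZVP? Here the step has a 17.8 kcal/mol barrier above the separated molecules, in electronic energy at B3LYP-D3(BJ)/def2-TZVP//B3LYP-D3(BJ)/def2-SVP in the gas phase. The overall change comes to a reaction energy of -55.7 kcal/mol between the separate, relaxed molecules of the two sides, in electronic energy at B3LYP-D3(BJ)/def2-TZVP//B3LYP-D3(BJ)/def2-SVP in the gas phase. From B3LYP-D3(BJ)/def2-SVP to B3LYP-D3(BJ)/def2-TZVP//B3LYP-D3(BJ)/def2-SVP the barrier, counted from the separated molecules, rises by 4.1 kcal/mol; both barriers are in electronic energy in the gas phase.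

The next level, M06-2X/6-31G(d), differs in functional and basis set at once. What does it give? The calculation now has a 19.4 kcal/mol barrier above the separated molecules, in electronic energy at M06-2X/6-31G(d)//B3LYP-D3(BJ)/def2-SVP in the gas phase. Beside it stands a reaction energy of -68.6 kcal/mol between the separate, relaxed molecules of the two sides, in electronic energy at M06-2X/6-31G(d)//B3LYP-D3(BJ)/def2-SVP in the gas phase. From B3LYP-D3(BJ)/def2-SVP to M06-2X/6-31G(d)//B3LYP-D3(BJ)/def2-SVP the barrier, counted from the separated molecules, rises by 5.7 kcal/mol; both barriers are in electronic energy in the gas phase.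

Two levels remain, which share a functional and differ in basis set. What does each give? The first has a 20.2 kcal/mol barrier above the separated molecules, in electronic energy at ωB97X-D/6-311+G(d,p)//B3LYP-D3(BJ)/def2-SVP in the gas phase. Its overall change is a reaction energy of -63.8 kcal/mol between the separate, relaxed molecules of the two sides, in electronic energy at ωB97X-D/6-311+G(d,p)//B3LYP-D3(BJ)/def2-SVP in the gas phase. From B3LYP-D3(BJ)/def2-SVP to ωB97X-D/6-311+G(d,p)//B3LYP-D3(BJ)/def2-SVP the barrier, counted from the separated molecules, rises by 6.5 kcal/mol; both barriers are in electronic energy in the gas phase. The second has a 22.7 kcal/mol barrier above the separated molecules, in electronic energy at ωB97X-D/def2-TZVP//B3LYP-D3(BJ)/def2-SVP in the gas phase. With it comes a reaction energy of -61.7 kcal/mol between the separate, relaxed molecules of the two sides, in electronic energy at ωB97X-D/def2-TZVP//B3LYP-D3(BJ)/def2-SVP in the gas phase. From B3LYP-D3(BJ)/def2-SVP to ωB97X-D/def2-TZVP//B3LYP-D3(BJ)/def2-SVP the barrier, counted from the separated molecules, rises by 9.0 kcal/mol; both barriers are in electronic energy in the gas phase.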